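`COC(OC)[C:8]#[C:1][CH2:5][O:6][S:9]C`

One group separates the two reactants, and it stands on C8: a dimethoxymethyl group in `COC(OC)[C:8]#[C:1][CH2:5][O:6][S:9]C` and a 4-(methoxycarbonyl)phenyl group in `COC(=O)c1ccc([C:8]#[C:1][CH2:5][O:6][S:9]C)cc1`. The rest of the chain is shared, from the triple bond C8-C1 through the methylene carbon C5 to O6 and S9, which carries a methyl group. The step as drawn is `COC(OC)[C:8]#[C:1][CH2:5][O:6][S:9]C>>COC(OC)[C:8](=[C:1]=[CH2:5])[S@:9](C)=[O:6]` for the dimethoxymethyl member and `COC(=O)c1ccc([C:8]#[C:1][CH2:5][O:6][S:9]C)cc1>>COC(=O)c1ccc([C:8](=[C:1]=[CH2:5])[S@@:9](C)=[O:6])cc1` for the 4-(methoxycarbonyl)phenyl member. C8-S9 forms and C5-O6 breaks in the same step, and C8, C1, C5, O6 and S9 make up the ring of five reacting atoms at the transition state. The varied group sits directly on an atom that gains a bond, while the breaking bond starts at C5, with C1 between it and C8.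

What does this exchange do to the barrier? Is the new bond at C8 touched, or the breaking bond at C5 as well? And how does charge sit on the reacting atoms?

For the energies, the setting, unless another is named: electronic energy, ωB97M-V/def2-TZVP//B3LYP-D3(BJ)/def2-SVP, the gas phase, with a barrier measured from the minimum at the reactant end of the path. In the calculation, from the dimethoxymethyl member to the 4-(methoxycarbonyl)phenyl member the barrier in electronic energy above the minimum at the reactant end of the path at ωB97M-V/def2-TZVP//B3LYP-D3(BJ)/def2-SVP in the gas phase goes up by 4.7 kcal/mol, from 17.4 kcal/mol to 22.1 kcal/mol.

The two transition states are the place to look next. For what is said of them, the bond orders are of Wiberg's kind, in the IAO basis and the charges are IAO charges, at B3LYP-D3(BJ)/def2-SVP. The group stands on C8. The bond to ask about is C8-S9: how far has it come, measured against C5-O6? C8-S9 is further along than C5-O6 at the transition state of the dimethoxymethyl member, and at the transition state of the 4-(methoxycarbonyl)phenyl member, C8-S9 and C5-O6 are about equally far along. Across the pair of bonds, the mean share of their change in bond order that the two forming and breaking bonds have made at the transition state of the 4-(methoxycarbonyl)phenyl member, 51%, is smaller than that at the transition state of the dimethoxymethyl member, 58%. How evenly do they change? The synchronicity at the transition state of the dimethoxymethyl member, 0.72, is smaller than that at the transition state of the 4-(methoxycarbonyl)phenyl member, 0.98. As to the place of the saddle point on the path, the transition state is central in both members.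

The path ends at `[CH2:5]=[C:1]=[C:8](C(OC)OC)[S@:9](C)=[O:6]` and `[CH2:5]=[C:1]=[C:8](c1ccc(C(=O)OC)cc1)[S@@:9](C)=[O:6]`. As drawn, C1-C5 rises to a double bond, C1-C8 drops from a triple to a double bond, and O6-S9 rises to a double bond. For the step as a whole, the reaction energy in electronic energy between the minima at the two ends of the path at ωB97M-V/def2-TZVP//B3LYP-D3(BJ)/def2-SVP in the gas phase for the 4-(methoxycarbonyl)phenyl member, -1.8 kcal/mol, is higher than that for the dimethoxymethyl member, -4.2 kcal/mol.

Now the charges, atom by atom around the ring. At the carbon carrying the varied group, the charge on C8 at the transition state of the dimethoxymethyl member, -0.16 e, is more negative than that at the transition state of the 4-(methoxycarbonyl)phenyl member, -0.08 e. At C5, the carbon of the breaking bond, the charge on C5 at the transition state of the 4-(methoxycarbonyl)phenyl member, -0.14 e, is more negative than that at the transition state of the dimethoxymethyl member, -0.11 e. At the oxygen, the charge on O6 at the transition state of the dimethoxymethyl member, -0.65 e, and that at the transition state of the 4-(methoxycarbonyl)phenyl member, -0.65 e, are about the same. That leaves sulfur, which keeps O6 and takes on C8 as a new partner. At this atom, the charge on S9 at the transition state of the 4-(methoxycarbonyl)phenyl member, 0.70 e, is more negative than that at the transition state of the dimethoxymethyl member, 0.79 e.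

Does the charge on S9 go along with the barrier here?

In this pair the lower barrier in electronic energy above the minimum at the reactant end of the path at ωB97M-V/def2-TZVP//B3LYP-D3(BJ)/def2-SVP in the gas phase goes with the more positive charge on S9 at the transition state.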